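`CC(C)/[CH:5]=[S+:7]/[O-:3].c1cncc([C:6]#[CH:4])c1`

Two new bonds have to be made: C5-C6 forms between two carbons, and O3-C4 forms between an oxygen and a carbon. In the same step, C5-S7 drops to a single bond and C6-C4 drops to a double bond. Neither molecule sheds an atom, and every atom of the two starting molecules ends up in the one product.

The first molecule is `CC(C)/C=[S+]/[O-]`, with its reacting atoms labelled in `CC(C)/[CH:5]=[S+:7]/[O-:3]`. C5 carries one hydrogen and an isopropyl group, joined through that group's central carbon. S7 has two neighbours, C5 and O3, and is drawn with a formal positive charge, while O3 is drawn with a formal negative charge. Across the carbon-sulfur double bond, the isopropyl group stands trans to O3.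

The second molecule is `C#Cc1cccnc1`, labelled `c1cncc([C:6]#[CH:4])c1`. It is a pyridine with a carbon-carbon triple bond on the ring carbon meta to the ring nitrogen. C6 is the end of the triple bond attached to the pyridine ring, and C4 is the terminal end, carrying one hydrogen.

The product is `CC(C)[C@H]1SOC=C1c1cccnc1`, labelled `CC(C)[C@H:5]1[S:7][O:3][CH:4]=[C:6]1c1cccnc1`. Its five-membered ring runs C5, S7, O3, C4, C6 and back to C5, with sulfur and oxygen as neighbours. C5 now has four different partners: its hydrogen, the isopropyl group, S7 and C6, and it is a stereocentre. The pyridine ring stays on C6, and C4 keeps its hydrogen. The ring's one carbon-carbon double bond lies between these two atoms. C5 and C6 are ring neighbours, so the isopropyl group and the pyridine ring stand on adjacent ring carbons. Neither S7 nor O3 carries a formal charge in the product.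

For this reaction's class there is a card, counted over 49 reactions that we computed ourselves; as drawn, each is a 1,3-dipolar cycloaddition of a sulfine (a thiocarbonyl oxide) to an alkyne, and each has a path that joins its two ends; all of them are computed here along the path that bonds the substituted carbon of the alkyne to the carbon end of the dipole, and vary in the group trans to the oxygen on the thiocarbonyl S-oxide's hydrogen-bearing carbon and in the group on the triple bond. At ωB97M-V/def2-TZVP//B3LYP-D3(BJ)/def2-SVP in the gas phase, all energies are electronic; a barrier counts from the separated molecules. The card's barriers have a median of 16.8 kcal/mol; eight of ten lie between 14.8 kcal/mol and 23.4 kcal/mol. With each member left out in turn, the median of the others misses its barrier by 2.6 kcal/mol on the mean and comes within two kcal/mol for 53% of them. The card's estimate for this reaction, made without it, comes to 16.8 kcal/mol. The barrier from the calculation itself is 21.3 kcal/mol. That lies inside the span of the card's middle eight tenths. At 4.5 kcal/mol too low, the estimate's miss is larger than the card's mean error of 2.6 kcal/mol. At the saddle point, for C5-C6 the card's middle eight tenths run from 2.29 Å to 2.43 Å, the card's estimate is 2.35 Å, the calculated length 2.38 Å; for O3-C4 the card's middle eight tenths run from 1.92 Å to 2.09 Å, the card's estimate is 2.02 Å, the calculated length 1.95 Å. As judged by how far its bonds have changed, the saddle point is early.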